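`CC(=O)/[CH:8]=[N+:3](/C)[O-:6].C[C:7]#[C:4]c1ccccn1`

Five atoms make up the ring in which the bonds change, C8, N3, O6, C7 and C4, and the reaction as drawn is `CC(=O)/[CH:8]=[N+:3](/C)[O-:6].C[C:7]#[C:4]c1ccccn1>>CC(=O)[C@@H:8]1[N:3](C)[O:6][C:7](C)=[C:4]1c1ccccn1`. As drawn, from left to right, this step is a 1,3-dipolar cycloaddition of a nitrone to an alkyne. Two bonds form, C8-C4 and O6-C7. C8 carries an acetyl group and is double-bonded to N3; that C8-N3 bond drops to a single bond. C4 carries the pyridine ring, C7 carries a methyl group, and C4-C7, drawn triple in the reactant, is drawn double in the product.

When I read a computed barrier, I want to know what stands behind the figure. How high is the saddle point? In which kind of energy is that height quoted, and from which starting point?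

To begin, unless the sentence names something else, read every energy as electronic energy at ωB97M-V/def2-TZVP on geometries from B3LYP-D3(BJ)/def2-SVP in the gas phase and every barrier as measured from the separated molecules. On that footing the step needs a barrier of 9.5 kcal/mol in electronic energy above the separated molecules at ωB97M-V/def2-TZVP//B3LYP-D3(BJ)/def2-SVP in the gas phase.

Now I go through the kinds of energy in turn. Next comes a barrier of 10.3 kcal/mol in electronic energy with zero-point energy above the separated molecules at ωB97M-V/def2-TZVP//B3LYP-D3(BJ)/def2-SVP in the gas phase. Enthalpy gives a barrier of 9.9 kcal/mol in enthalpy above the separated molecules at ωB97M-V/def2-TZVP//B3LYP-D3(BJ)/def2-SVP in the gas phase. The free energy stands at a barrier of 23.9 kcal/mol in free energy (harmonic, 1 atm) above the separated molecules at ωB97M-V/def2-TZVP//B3LYP-D3(BJ)/def2-SVP in the gas phase.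

The treatment of low modes after Grimme gives each vibration an entropy between that of a harmonic oscillator and that of a free rotor, the softer the vibration the closer to the rotor, while zero-point energy and enthalpy stay harmonic. That treatment gives a barrier of 24.5 kcal/mol in free energy (low modes after Grimme, 1 atm) above the separated molecules at ωB97M-V/def2-TZVP//B3LYP-D3(BJ)/def2-SVP in the gas phase.

The standard state comes next. The harmonic treatment then gives a barrier of 22.0 kcal/mol in free energy (harmonic, 1 M) above the separated molecules at ωB97M-V/def2-TZVP//B3LYP-D3(BJ)/def2-SVP in the gas phase. The treatment after Grimme then gives a barrier of 22.6 kcal/mol in free energy (low modes after Grimme, 1 M) above the separated molecules at ωB97M-V/def2-TZVP//B3LYP-D3(BJ)/def2-SVP in the gas phase.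

From where is the climb counted? A second start gives a barrier of 19.1 kcal/mol in electronic energy above the complex of the two partners at ωB97M-V/def2-TZVP//B3LYP-D3(BJ)/def2-SVP in the gas phase. The free energy from the same start is a barrier of 20.9 kcal/mol in free energy (harmonic, 1 atm) above the complex of the two partners at ωB97M-V/def2-TZVP//B3LYP-D3(BJ)/def2-SVP in the gas phase. With the low modes after Grimme, the step shows a barrier of 20.2 kcal/mol in free energy (low modes after Grimme, 1 atm) above the complex of the two partners at ωB97M-V/def2-TZVP//B3LYP-D3(BJ)/def2-SVP in the gas phase.

How far apart do the two starting points lie? Counted from the complex of the two partners the barrier in electronic energy at B3LYP-D3(BJ)/def2-SVP in the gas phase is 12.5 kcal/mol higher than counted from the separated molecules. Keep basis-set superposition in mind: with a double-zeta basis, partners that sit close use each other's basis functions, so the complex and the saddle point both come out a few kcal/mol too low relative to the separated molecules.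

Where does the step lead? It ends at the ring `CC(=O)[C@H]1C(c2ccccn2)=C(C)ON1C`. The path shows a -42.4 kcal/mol reaction energy in electronic energy between the minima at the two ends of the path at ωB97M-V/def2-TZVP//B3LYP-D3(BJ)/def2-SVP in the gas phase. The geometry level shows a -36.3 kcal/mol reaction energy in electronic energy between the minima at the two ends of the path at B3LYP-D3(BJ)/def2-SVP in the gas phase.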